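What sits on the reacting atoms? In the reactant `N#Cc1cccc([C@@H:4]([O:7][CH:8]=[CH2:3])[CH:2]=[CH2:1])c1` the carbon C4 carries three things: the oxygen O7, the vinyl group made of C2 and C1, and a benzene ring that bears a cyano group in the meta position. O7 is in turn bonded to C8, whose partner in a double bond is the methylene end C3. Both C1 and C3 are terminal methylene carbons.

Which bonds must change? In the product `N#Cc1cccc(/[CH:4]=[CH:2]\[CH2:1][CH2:3][CH:8]=[O:7])c1` C3-C1 is a new bond, and O7-C4 is lost. C8-O7 rises to a double bond and gives the aldehyde, while C4-C2 rises to a double bond next to the ring. C3-C8 drops to a single bond, and C2-C1 drops to a single bond. At the transition state the reacting atoms form a ring of six atoms, in the boat shape.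

What would one expect for the height of the climb? The forecaster reasoned that the aryl group on C4 would help by spreading out the cationic and radical character that C4 takes on as its bond to oxygen stretches. It thought the meta cyano group would be mostly a spectator. The forecaster expected the boat arrangement to cost extra over a staggered one, since its halves would be eclipsed and the two methylene ends would point toward each other, though this second reason is mistaken, as those ends face each other in either arrangement to form the new bond.

What would one expect for the energy of reaction? The forecaster judged that trading the ether bond and two alkenes for a new carbon-carbon bond, a carbonyl and a ring-conjugated alkene should release energy. It expected the cis alkene to forfeit a part of that.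

From where, and in what terms, is the climb counted? By convention, barriers are counted from the reactant at its lowest located minimum; unless something else is named they are given in electronic energy, in the gas phase, at ωB97M-V/def2-TZVP//B3LYP-D3(BJ)/def2-SVP.

How high is the saddle point on that count? The calculation finds a barrier of 36.5 kcal/mol in electronic energy above the reactant at its lowest located minimum at ωB97M-V/def2-TZVP//B3LYP-D3(BJ)/def2-SVP in the gas phase. The blind forecast of 31.0 kcal/mol for the barrier in electronic energy above the reactant at its lowest located minimum at ωB97M-V/def2-TZVP//B3LYP-D3(BJ)/def2-SVP in the gas phase lies 5.5 kcal/mol under the calculated value.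

What does another starting point give? The same saddle point stands for a barrier of 31.9 kcal/mol in electronic energy above the minimum at the reactant end of the path at ωB97M-V/def2-TZVP//B3LYP-D3(BJ)/def2-SVP in the gas phase.

What do other levels make of the same geometries? Set side by side, the barrier in electronic energy above the reactant at its lowest located minimum in the gas phase, always with the saddle point and the minima on both sides as optimised at B3LYP-D3(BJ)/def2-SVP, comes to 29.1 kcal/mol at B3LYP-D3(BJ)/def2-SVP, 36.7 kcal/mol at M06-2X/6-311+G(d,p), 32.9 kcal/mol at PBE0-D3(BJ)/def2-SVP, 37.4 kcal/mol at ωB97X-D/def2-SVP and 36.5 kcal/mol at ωB97M-V/def2-TZVP. Against the geometry's own level, going from B3LYP-D3(BJ)/def2-SVP to PBE0-D3(BJ)/def2-SVP//B3LYP-D3(BJ)/def2-SVP, in electronic energy in the gas phase, raises the barrier, counted from the reactant at its lowest located minimum, by 3.7 kcal/mol. Likewise, going from B3LYP-D3(BJ)/def2-SVP to M06-2X/6-311+G(d,p)//B3LYP-D3(BJ)/def2-SVP, in electronic energy in the gas phase, raises the barrier, counted from the reactant at its lowest located minimum, by 7.5 kcal/mol, and going from B3LYP-D3(BJ)/def2-SVP to ωB97X-D/def2-SVP//B3LYP-D3(BJ)/def2-SVP, in electronic energy in the gas phase, raises the barrier, counted from the reactant at its lowest located minimum, by 8.2 kcal/mol.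

Where does the product lie? On the energy of reaction, the blind forecast of -19.0 kcal/mol for the reaction energy in electronic energy between the separate, relaxed molecules of the two sides at ωB97M-V/def2-TZVP//B3LYP-D3(BJ)/def2-SVP in the gas phase lies 0.6 kcal/mol under the calculated value and counts as a hit.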